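In `N#C[C:2]1=[C:8](Cl)[CH2:5][S:1](=O)(=O)[CH2:7]1`, S1 carries two oxygen atoms and is bonded to the methylene carbons C5 and C7. The ring has five atoms. C5 is attached to C8, which bears the chlorine atom, and C7 is attached to C2, which bears the cyano group; C2 and C8 share the ring double bond. The step as drawn is `N#C[C:2]1=[C:8](Cl)[CH2:5][S:1](=O)(=O)[CH2:7]1>>N#C[C:2]([C:8](Cl)=[CH2:5])=[CH2:7].O=[S:1]=O`. As drawn, from left to right, this step is a cheletropic loss of sulfur dioxide from a 3-sulfolene to a diene. C5-S1 and C7-S1 both break, and S1 leaves with its two oxygen atoms. C8-C2 drops to a single bond, while C5-C8 and C2-C7 each rise to a double bond.

Two questions are open. Do the two carbon-sulfur bonds go in one event, or does one break ahead of the other? And with the chlorine atom on one side of the ring and the cyano group on the other, do the two sides differ at the saddle point? For the bonding along the path, the charges are IAO charges and the bond orders are of Wiberg's kind, in the IAO basis. Along the path C7-S1 and C5-S1 change together, and along the path the bonds change in one stage. The starting ring has a C5-S1 distance of 1.85 Å at the reactant end of the path and a C7-S1 distance of 1.84 Å. The saddle point, with a single imaginary frequency of 328i cm-1, has 2.32 Å for C5-S1 and 2.36 Å for C7-S1 at the transition state.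

How far has each bond come? The bond order of C5-S1 at the transition state, 0.33, and that of C7-S1, 0.32, are about the same, and C7-S1 and C5-S1 are about equally far along at the transition state. The two breaking bonds have made 56% of their change in bond order on average at the transition state, and the transition state is central. In the carbon framework, the same structure has a C5-C8 bond order of 1.39 at the transition state, a C2-C7 bond order of 1.36 and a C8-C2 bond order of 1.34.

Where does electron density go as the sulfur atom departs? The calculation has S1 with a charge of 1.93 e at the reactant end of the path and S1 with a charge of 1.53 e at the transition state. On the carbon side, the ring has C5 with a charge of -0.45 e at the reactant end of the path and C5 with a charge of -0.34 e at the transition state. The other methylene end has C7 with a charge of -0.43 e at the reactant end of the path and C7 with a charge of -0.29 e at the transition state.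

How high is the pass, and where does the step end? In what remains, energies are given in electronic energy at B3LYP-D3(BJ)/def2-SVP in the gas phase and a barrier is counted from the minimum at the reactant end of the path, unless something else is named. The climb comes out as a 21.5 kcal/mol barrier at B3LYP-D3(BJ)/def2-SVP in the gas phase, in electronic energy, above the minimum at the reactant end of the path. For the whole step, the calculation finds a 1.5 kcal/mol reaction energy at B3LYP-D3(BJ)/def2-SVP in the gas phase, in electronic energy, between the minima at the two ends of the path. Oxidised sulfur needs a larger basis than def2-SVP. On the same geometries the more reliable ωB97M-V/def2-TZVP gives this step a barrier of 35.2 kcal/mol and a reaction energy of +13.0 kcal/mol.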